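In the reaction `FC(F)(F)[C:1](=[CH2:9])[CH-:8][N+:7]#[C:5]c1ccoc1>>FC(F)(F)[C:1]1=[CH:8][N:7]=[C:5](c2ccoc2)[CH2:9]1`, the trifluoromethyl group sits on C1 and a furan ring, joined through one of its ring carbons, sits on C5. C1 also carries the methylene end C9, to which it is drawn double-bonded, and C8, a carbon with one hydrogen and a formal negative charge. C8 is joined to N7, which bears the formal positive charge and is drawn triple-bonded to C5. The atoms thus form an open chain that runs C9, C1, C8, N7, C5. The furan ring sits on an atom of the bond that forms, and the trifluoromethyl group sits on C1, next to C9, the other atom of that bond.

The step drawn here, read from left to right, is a 1,5-electrocyclisation of a C-vinyl nitrile ylide.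

One bond forms, C5-C9, and it joins the two ends of the chain, so a five-membered ring closes, made up of C1, C8, N7, C5 and C9. In the drawing, C8-C1 rises to a double bond and C1-C9 drops to a single bond. The link C5-N7 is triple on the left of the arrow and double on the right, and C8-N7 is drawn single on both sides. The formal charges of the open chain are absent from the ring as drawn. The ring keeps the trifluoromethyl group on C1 and the furan ring on C5, C8 keeps its hydrogen between C1 and N7, and C9 stands as a ring methylene between C1 and C5.

For the numbers that come next, unless the sentence names something else, read every energy as electronic energy at B3LYP-D3(BJ)/def2-SVP in the gas phase and every barrier as measured from the minimum at the reactant end of the path. In the same way, the charges are IAO charges and the bond orders are of Wiberg's kind, in the IAO basis.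

The bond to follow is C5-C9. How far apart do C5 and C9 stand on the way up? Once 24% of the stretch of the path in which the bonds change lies behind, the electronic energy at B3LYP-D3(BJ)/def2-SVP in the gas phase has come to 11.1 kcal/mol above the minimum at the reactant end of the path; C5-C9 measures 2.54 Å (bond order 0.25).

Where does the transition state lie? The transition state is reached at 32% of the stretch of the path in which the bonds change. How far has the bond change come there? Judged by how far the bond change has come at the transition state, 25% (under 40% early, over 60% late), the transition state is early; the per cent of the stretch says where it lies on the way, which is another measure. How high is the barrier? The calculation gives a barrier that comes to 11.5 kcal/mol above the minimum at the reactant end of the path, in electronic energy at B3LYP-D3(BJ)/def2-SVP in the gas phase. Beside it stands a barrier that comes to 9.1 kcal/mol above the minimum at the reactant end of the path, in electronic energy at ωB97M-V/def2-TZVP//B3LYP-D3(BJ)/def2-SVP in the gas phase. The path has a single stage.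

Attention now returns to C5-C9. Where does this bond reach the midpoint of its change? C5-C9 reaches half of its change at 51% of the stretch of the path in which the bonds change. What do C5 and C9 show at the middle of the stretch? Once 50% of the stretch of the path in which the bonds change lies behind, the electronic energy at B3LYP-D3(BJ)/def2-SVP in the gas phase has come to 8.3 kcal/mol above the minimum at the reactant end of the path; C5-C9 measures 2.23 Å (bond order 0.54). At 50% of that stretch the path is not yet at its end: the energy there lies 52.3 kcal/mol above the minimum at the product end of the path. The calculation finds a -44.0 kcal/mol reaction energy between the minima at the two ends of the path, in electronic energy at B3LYP-D3(BJ)/def2-SVP in the gas phase. On the same geometries the more reliable ωB97M-V/def2-TZVP gives this step a reaction energy of -52.1 kcal/mol.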